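What can be read off the drawings before any energy is known? In the hydroxy member, `C=[C:2]([C:5](=O)O)/[C:3](N)=[N:4]/N`, C5 is a carbonyl carbon attached to C2, and C2 is linked through C3 to the nitrogen N4. In the hydrogen member, `C=[C:2]([CH:5]=O)/[C:3](N)=[N:4]/N`, C5 is again a carbonyl carbon attached to C2, and C2 is again linked through C3 to N4. The one change sits on C5 itself, an atom that takes part in both bond events: there it bears a hydrogen where the other member bears a hydroxy group. In each member C5-N4 forms and the bond between C2 and C5 breaks, giving `C=[C:2]=[C:3](N)[N:4](N)[C:5](=O)O` and `C=[C:2]=[C:3](N)[N:4](N)[CH:5]=O`. The reacting atoms C2, C3, N4 and C5 form a ring of four atoms at the transition state.

What would one guess from that alone? The forecaster pictured the lone pair on nitrogen reaching for the carbonyl carbon while the carbon-carbon bond stretches. It reasoned that the readiness of this carbon to accept the attack should govern the barrier. The forecaster argued that the hydroxy oxygen would feed its lone pair into the carbonyl and temper that carbon, and that this would also stabilise the reactant against the transition state. The forecaster therefore expected the hydrogen member to have the lower barrier, by a clear but moderate margin.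

To test this one must know what an energy means: unless something else is named, an energy here is an electronic energy at ωB97M-V/def2-TZVP on geometries from B3LYP-D3(BJ)/def2-SVP in the gas phase, and a barrier is counted from the minimum at the reactant end of the path. On the order of the two members, the blind forecast that the hydrogen member would have the lower barrier holds: the barrier in electronic energy above the minimum at the reactant end of the path at ωB97M-V/def2-TZVP//B3LYP-D3(BJ)/def2-SVP in the gas phase for the hydrogen member, 51.4 kcal/mol, is lower than that for the hydroxy member, 54.0 kcal/mol. As to the size of the difference, the blind forecast of 4.0 kcal/mol for the gap by which the hydrogen member would lie below the other, both barriers taken in electronic energy above the minimum at the reactant end of the path at ωB97M-V/def2-TZVP//B3LYP-D3(BJ)/def2-SVP in the gas phase, came out 1.4 kcal/mol too large, which counts as a hit. Put directly, the barrier in electronic energy above the minimum at the reactant end of the path at ωB97M-V/def2-TZVP//B3LYP-D3(BJ)/def2-SVP in the gas phase of the hydroxy member lies 2.6 kcal/mol above that of the hydrogen member.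

How far have the bonds come at each saddle point? A definition is needed: by bond order is meant the Wiberg bond order in the IAO basis, at B3LYP-D3(BJ)/def2-SVP. The group stands on C5, and the new bond to nitrogen is the one to ask about. The calculation finds that the share of its change in bond order that C5-N4 has made at the transition state of the hydrogen member, 69%, and that at the transition state of the hydroxy member, 73%, are about the same. For the bond being given up, the share of its change in bond order that C2-C5 has made at the transition state of the hydrogen member, 68%, and the share of its change in bond order that C5-C2 has made at the transition state of the hydroxy member, 67%, are about the same. Within the hydrogen member, C5-N4 and C2-C5 are about equally far along at the transition state of the hydrogen member. How evenly do the bonds change? Here the synchronicity at the transition state of the hydrogen member, 0.99, and that at the transition state of the hydroxy member, 0.96, are about the same. Regarding position along the path, the transition state is late in both members. Where does the step end? In the computed end points, the reaction energy in electronic energy between the minima at the two ends of the path at ωB97M-V/def2-TZVP//B3LYP-D3(BJ)/def2-SVP in the gas phase for the hydroxy member, 21.8 kcal/mol, is higher than that for the hydrogen member, 17.7 kcal/mol.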